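Let us write the step on the board: `C(C)N(CC)c1ccc([c:7]c1N(C[CH:4]=[CH2:9])C(=O)c1ccncc1)C(F)(F)F>>FC(F)(c1ccc(N(CC)CC)c2N(C[CH:4][CH2:9][c:7]12)C(=O)c1ccncc1)F`. C7 is the radical carbon of the aryl ring. One neighbour of C7 carries the trifluoromethyl group, and the other carries the amide nitrogen. That nitrogen bears a carbonyl group attached to a pyridine ring and the allyl group, whose terminal methylene is C9 and whose inner alkene carbon is C4. We see that C9-C7 forms and that C9-C4 becomes single, with the radical on C4 in the product. The step is a closure of a six-membered ring by an aryl radical onto an allyl group.

What should that cost? The forecaster reasoned that an aryl radical would be very reactive. It expected an early transition state with a long forming bond. The forecaster thought the short tether would keep that bond long, and it expected the reach across to C9 to add cost. A reactant that has to reorganize should add some more to the barrier.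

Now the calculation. The alkene gives us a reference, with C9-C4 measuring 1.32 Å at the start of the path. For the forming bond and the alkene, the optimised structure has C9-C7 measuring 2.34 Å at the saddle point, alongside C9-C4 measuring 1.35 Å at the saddle point. The guess of 2.30 Å for C9-C7 proved 0.04 Å too short. The new ring shows C9-C7 measuring 1.52 Å at the product end of the path and C9-C4 measuring 1.49 Å at the path's product end.

How high is the climb? The zero is the minimum at the start of the path, in gas-phase electronic energy. The neural network potential OrbMol v2 produced both geometries and energies. For this closure the computation finds a barrier of 3.6 kcal/mol. On the height, the blind forecast of 8.0 kcal/mol for the barrier proved 4.4 kcal/mol too high. Where does the step finish? The product, with its radical at C4, comes in at a reaction energy of -40.5 kcal/mol, between the path's two minima. One starting conformer stands behind the barrier. The potential stands in for ωB97M-V with def2-TZVPD.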